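Notes to self on what "the barrier" means for this cycloaddition. Start with the drawings. The ylide `C/[N+:1]([CH2-:9])=[CH:4]\C#N` has N1 in the middle, carrying a methyl group and a formal positive charge. C9 is a bare methylene end with the formal negative charge. C4 bears the cyano group. The alkyne `CS[C:3]#[CH:2]` has a methylthio group on C3, and C2 is the terminal carbon with one hydrogen. C4-C3 forms and C9-C2 forms, giving the product `CSC1=CCN(C)[C@H]1C#N`. That molecule is a five-membered ring with one nitrogen, the N1-C4 double bond of the ylide becomes a single bond, and the triple bond of the alkyne is left as a double bond in the drawing.

Now the blind forecast. The forecaster reasoned that ylides of this kind should be very reactive dipoles. It thought that an alkyne would react less readily than an alkene, and that the sulfur substituent should help only mildly. From this the forecaster expected a clear climb above the free partners. For the reaction energy the forecaster argued that trading two pi bonds for two sigma bonds should release much energy. It reasoned that giving up the charge-separated system and its conjugation with the cyano group would cost something.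

Convention for the energies: what follows is electronic energy at ωB97M-V/def2-TZVP on geometries from B3LYP-D3(BJ)/def2-SVP in the gas phase wherever nothing else is named, with each barrier counted from the separated molecules. At the saddle point I get a 0.1 kcal/mol barrier in electronic energy above the separated molecules at ωB97M-V/def2-TZVP//B3LYP-D3(BJ)/def2-SVP in the gas phase. On that height, the blind forecast of 12.0 kcal/mol for the barrier in electronic energy above the separated molecules at ωB97M-V/def2-TZVP//B3LYP-D3(BJ)/def2-SVP in the gas phase lies 11.9 kcal/mol over the calculated value. Across the whole step the computation returns a -78.9 kcal/mol reaction energy in electronic energy between the separate, relaxed molecules of the two sides at ωB97M-V/def2-TZVP//B3LYP-D3(BJ)/def2-SVP in the gas phase. The blind forecast of -50.0 kcal/mol for the reaction energy in electronic energy between the separate, relaxed molecules of the two sides at ωB97M-V/def2-TZVP//B3LYP-D3(BJ)/def2-SVP in the gas phase lies 28.9 kcal/mol over the calculated value.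

Next question: from where is the barrier counted? With the other starting point the calculation yields a 5.0 kcal/mol barrier in electronic energy above the complex of the two partners at ωB97M-V/def2-TZVP//B3LYP-D3(BJ)/def2-SVP in the gas phase. At the level of the geometries, counted from the complex of the two partners the barrier in electronic energy at B3LYP-D3(BJ)/def2-SVP in the gas phase is 6.3 kcal/mol higher than counted from the separated molecules. The depth of the complex is no sharp number here: in a double-zeta basis close partners borrow each other's basis functions, and that lowers both the complex and the transition state by a few kcal/mol against the separated molecules.

Then the level of theory, same geometries throughout: with the saddle point and the minima on both sides kept as optimised at B3LYP-D3(BJ)/def2-SVP, the barrier in electronic energy above the separated molecules in the gas phase comes to -2.7 kcal/mol at B3LYP-D3(BJ)/def2-SVP, 4.0 kcal/mol at B3LYP/6-31G(d), -1.7 kcal/mol at M06-2X/6-31G(d), -2.0 kcal/mol at PBE0-D3(BJ)/def2-TZVP and 0.1 kcal/mol at ωB97M-V/def2-TZVP. Against the geometry's own level, going from B3LYP-D3(BJ)/def2-SVP to B3LYP/6-31G(d)//B3LYP-D3(BJ)/def2-SVP, in electronic energy in the gas phase, raises the barrier, counted from the separated molecules, by 6.7 kcal/mol. For the other functional with the triple-zeta basis, going from B3LYP-D3(BJ)/def2-SVP to PBE0-D3(BJ)/def2-TZVP//B3LYP-D3(BJ)/def2-SVP, in electronic energy in the gas phase, moves the barrier, counted from the separated molecules, by 0.7 kcal/mol, which counts as about the same.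

The continuum solvents come at the end. For toluene, going from the gas phase to a conductor-like polarizable continuum model of toluene at B3LYP-D3(BJ)/def2-SVP, in electronic energy, raises the barrier, counted from the separated molecules, by 1.4 kcal/mol, and going from the gas phase to the SMD (solvation model based on density) continuum model of toluene at B3LYP-D3(BJ)/def2-SVP, in electronic energy, raises the barrier, counted from the separated molecules, by 1.2 kcal/mol. For acetonitrile, going from the gas phase to a conductor-like polarizable continuum model of acetonitrile at B3LYP-D3(BJ)/def2-SVP, in electronic energy, raises the barrier, counted from the separated molecules, by 2.5 kcal/mol, and going from the gas phase to the SMD (solvation model based on density) continuum model of acetonitrile at B3LYP-D3(BJ)/def2-SVP, in electronic energy, raises the barrier, counted from the separated molecules, by 2.0 kcal/mol.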